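Exam question: for `FC(F)(F)/[CH:6]=[CH:5]/[CH:2]=[CH2:4].O=[N+]([O-])[C:3]1=[CH:1]CCC1>>O=[N+]([O-])[C@:3]12CCC[C@H:1]1[C@@H:6](C(F)(F)F)[CH:5]=[CH:2][CH2:4]2`, what barrier and what reaction energy does the calculation give at each level of theory, and by how much does each barrier differ from the one at the level of the geometry?

Answer: the nitro group stands on C3, a carbon of the five-membered ring of `O=[N+]([O-])[C:3]1=[CH:1]CCC1`, and its neighbour C1 in that ring carries one hydrogen. In `[CH2:4]=[CH:2]/[CH:5]=[CH:6]/C(F)(F)F` the trifluoromethyl group stands on C6, at one end of the chain of four carbons, and C4 at the other end is a methylene end. C4-C3 forms and C6-C1 forms, which closes a new six-membered ring on the five-membered one. C3-C1 drops to a single bond, as do C4-C2 and C5-C6, and C2-C5 rises to a double bond.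

As drawn, from left to right, this step is a Diels-Alder reaction. The ring that holds the reacting double bond sits under the diene's two inner atoms, and the group on that ring's reacting carbon points away from them.

The saddle point and the minima on both sides were optimised at B3LYP-D3(BJ)/def2-SVP in the gas phase, and every other level is a single point on those structures. How high is the barrier at each level? And what is the energy of the step as a whole at each of them?

Unless the sentence names something else, read every energy as electronic energy at B3LYP-D3(BJ)/def2-SVP in the gas phase and every barrier as measured from the separated molecules. The level of the geometry yields a barrier of 8.4 kcal/mol at B3LYP-D3(BJ)/def2-SVP in the gas phase, in electronic energy, above the separated molecules. The first single point brings a barrier of 8.4 kcal/mol at B3LYP-D3(BJ)/6-31G(d)//B3LYP-D3(BJ)/def2-SVP in the gas phase, in electronic energy, above the separated molecules. The second delivers a barrier of 15.1 kcal/mol at B3LYP-D3(BJ)/def2-TZVP//B3LYP-D3(BJ)/def2-SVP in the gas phase, in electronic energy, above the separated molecules. The third, with its own functional and basis set, returns a barrier of 15.9 kcal/mol at ωB97X-D/6-311+G(d,p)//B3LYP-D3(BJ)/def2-SVP in the gas phase, in electronic energy, above the separated molecules.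

Now the other end of the path, the product `O=[N+]([O-])[C@@]12CC=C[C@H](C(F)(F)F)[C@@H]1CCC2`. The level of the geometry yields a -48.5 kcal/mol reaction energy at B3LYP-D3(BJ)/def2-SVP in the gas phase, in electronic energy, between the separate, relaxed molecules of the two sides. The first single point brings a -46.6 kcal/mol reaction energy at B3LYP-D3(BJ)/6-31G(d)//B3LYP-D3(BJ)/def2-SVP in the gas phase, in electronic energy, between the separate, relaxed molecules of the two sides. The second delivers a -37.5 kcal/mol reaction energy at B3LYP-D3(BJ)/def2-TZVP//B3LYP-D3(BJ)/def2-SVP in the gas phase, in electronic energy, between the separate, relaxed molecules of the two sides. The third returns a -50.0 kcal/mol reaction energy at ωB97X-D/6-311+G(d,p)//B3LYP-D3(BJ)/def2-SVP in the gas phase, in electronic energy, between the separate, relaxed molecules of the two sides.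

What remains is the difference of each barrier from the one at the level of the geometry, taken in the same order. For the first single point, in electronic energy in the gas phase, the change from B3LYP-D3(BJ)/def2-SVP to B3LYP-D3(BJ)/6-31G(d)//B3LYP-D3(BJ)/def2-SVP moves the barrier, counted from the separated molecules, by 0.0 kcal/mol: the two values count as about the same. For the second, in electronic energy in the gas phase, the change from B3LYP-D3(BJ)/def2-SVP to B3LYP-D3(BJ)/def2-TZVP//B3LYP-D3(BJ)/def2-SVP raises the barrier, counted from the separated molecules, by 6.7 kcal/mol. For the third, in electronic energy in the gas phase, the change from B3LYP-D3(BJ)/def2-SVP to ωB97X-D/6-311+G(d,p)//B3LYP-D3(BJ)/def2-SVP raises the barrier, counted from the separated molecules, by 7.5 kcal/mol.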